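A: Two bonds are at stake in `N#Cc1ccc(/[CH:4]=[CH:8]/[CH2:9][N:6]=[N+:1]=[N-:3])cc1>>N#Cc1ccc([C@H:4]([CH:8]=[CH2:9])[N:3]=[N+:1]=[N-:6])cc1`: N3-C4 forms and N6-C9 breaks. The step drawn here, read from left to right, is a [3,3]-sigmatropic shift of an allylic azide (Winstein rearrangement).

B: What is attached to those atoms?

A: On the left, N6 is the azide nitrogen bonded to C9, a methylene carbon. N3 is the terminal nitrogen of the same chain, with N1 between them. C4 bears one hydrogen and the benzene ring, whose cyano group stands para to C4. C8 links C4 and C9.

B: And the carbon skeleton?

A: C8-C4 drops to a single bond and C9-C8 rises to a double bond, leaving a terminal methylene at C9.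

B: The azide chain?

A: It is drawn with double bonds N6-N1 and N1-N3 on both sides. The formal negative charge stands on N3 on the left and on N6 on the right, and N1 carries the formal positive charge on both sides.

B: Then the open questions are these. How stretched are the two reacting bonds at the saddle point, do they move in step, and how high is the climb?

A: Take the geometry. The optimised saddle point has N3-C4 at 2.12 Å and N6-C9 at 2.24 Å at the transition state. The ends of the path give an N6-C9 distance of 1.48 Å at the reactant end of the path and an N3-C4 distance of 1.48 Å at the product end of the path.

B: Can we put each bond on a common scale?

A: Yes. For that, the bond orders are of Wiberg's kind, in the IAO basis and the charges are IAO charges, at B3LYP-D3(BJ)/def2-SVP. In the calculation, N3-C4 has made 37% of its change in bond order at the transition state, and N6-C9 has made 71% of its change in bond order.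

B: Which bond moves sooner along the path?

A: Along the path N3-C4 lags behind N6-C9.

B: And the saddle point as a whole?

A: On average the two forming and breaking bonds stand at 54% of their change in bond order at the transition state. This is a central transition state, and the path runs in one stage.

B: What do the skeleton and the azide chain look like at that point?

A: The skeleton has C9-C8 with a bond order of 1.56 at the transition state and C8-C4 with a bond order of 1.36. The azide chain has N1-N3 with a bond order of 1.87 and N6-N1 with a bond order of 1.95.

B: Which way does charge move between N3 and C4?

A: N3 carries -0.18 e on N3 at the reactant end of the path and -0.32 e on N3 at the transition state. C4 carries -0.13 e on C4 at the reactant end of the path and -0.03 e on C4 at the transition state.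

B: How high is the climb?

A: For the energies, the level is ωB97M-V/def2-TZVP//B3LYP-D3(BJ)/def2-SVP in the gas phase and the energies are given in electronic energy, unless something else is named; a barrier is counted from the reactant at its lowest located minimum. The calculation puts the step at a barrier of 28.3 kcal/mol in electronic energy above the reactant at its lowest located minimum at ωB97M-V/def2-TZVP//B3LYP-D3(BJ)/def2-SVP in the gas phase.

B: Where does the step end?

A: It closes with a 2.4 kcal/mol reaction energy in electronic energy between the separate, relaxed molecules of the two sides at ωB97M-V/def2-TZVP//B3LYP-D3(BJ)/def2-SVP in the gas phase.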